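`C[C@@H]1C(=O)[O:8][CH2:6]1`

On C6 sit two hydrogens, H6a and H6b; next to it stand O8, the ring oxygen of the ester group, and the ring carbon that bears the methyl group, as drawn in `C[C@@H]1C(=O)[O:8][CH2:6]1>>C[C@@H]1C(=O)[O+:8]=[C-:6]1.[H][H]`. The class of this step gathers steps that start from one molecule, drawn from two public data sets and recomputed at one level, in each of which, as here, a hydrogen-hydrogen bond forms, two carbon-hydrogen bonds break and a carbon-oxygen single bond becomes a double bond. The sorting looks at the changing bonds and at which of them share an atom, at nothing beyond in the molecule; the members hold up to 8 non-hydrogen atoms.

The reactant `C[C@H]1[CH2:6][O:8]C1=O` is a cyclic ester with four ring atoms: C6, O8, the carbonyl carbon and the methyl-bearing carbon. O8 is bonded to C6 on one side and to the carbonyl carbon on the other, and the carbonyl carbon stands one bond away from the reacting pair. The methyl-bearing carbon is a stereocentre with one hydrogen of its own, and it stands between C6 and the carbonyl carbon. In this step C6-H6a breaks and C6-H6b breaks, and H6a and H6b join in a new H6a-H6b bond, which makes the hydrogen molecule `[H][H]`. The other product, `C[C@H]1[C-:6]=[O+:8]C1=O`, is new in its C6-O8 link, which rises to a double bond: C6 now bears no hydrogen and a formal negative charge, and O8 a formal positive charge. At the saddle point three of the four named atoms form a ring, and the other labelled atom lies outside it.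

In this class one molecule passes through the saddle point; level, geometries and harmonic frequencies: B3LYP-D3(BJ)/def2-SVP, gas phase; both barriers count from the minimum at the reactant end of the path. At absolute zero the vibrations still hold energy, the zero-point energy; its change up to the saddle point corrects the electronic barrier. This step's barrier: 97.0 kcal/mol in electronic energy, 90.1 kcal/mol with zero-point energy; the correction is -6.9 kcal/mol. 64 steps counted for the class: a median correction of -6.6 kcal/mol, four in five between -7.0 kcal/mol and -6.3 kcal/mol; this step's correction lies inside that range. With 6.6 kcal/mol taken off, the electronic barrier met the barrier with zero-point energy within 0.4 kcal/mol in at least four of five counted steps; the same serves for a further step of the class. Applied here the rule yields 90.4 kcal/mol, the calculation 90.1 kcal/mol; that leaves 0.3 kcal/mol, which is inside the margin.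

How often such an estimate holds was counted on some computed cases of the class; for further cases it may hold less often.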